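`C/[N:3]=[N+:2](\C)[N-:1]C(=O)C(F)(F)F.Br[C:6]#[CH:7]>>C[N:3]1[N:2](C)[N:1](C(=O)C(F)(F)F)[CH:7]=[C:6]1Br`

`C/[N:3]=[N+:2](\C)[N-:1]c1ccc(F)cc1.Br[C:6]#[CH:7]>>C[N:3]1[N:2](C)[N:1](c2ccc(F)cc2)[CH:7]=[C:6]1Br`

The pair shown is made of two reactions of a single class: from left to right as drawn, a 1,3-dipolar cycloaddition of an azimine to an alkyne each time.

The trifluoroacetyl member bears a trifluoroacetyl group on N1 where the 4-fluorophenyl member bears a 4-fluorophenyl group; that is the single change between the two reactions. On the left-hand side of each stand two molecules: an open azimine with the chain N3, N2, N1, and bromoethyne. The chain has a double bond N3-N2, a methyl group on N3, a methyl group and a formal positive charge on N2, and a formal negative charge on N1. In bromoethyne, C6 carries the bromine and C7 the hydrogen, and a triple bond joins these two carbons. On the right-hand side of each stands one neutral molecule, built on a ring of five atoms: N1, N2, N3, C6 and C7. Two bonds form, N3-C6 and N1-C7, and no bond between two atoms breaks. N3-N2 drops to a single bond, and C6-C7 is drawn as a double bond on the right-hand side. The changed group sits directly on N1 on both sides: on the left-hand side at the negatively charged end of the chain, on the right-hand side at a ring atom flanked by N2 and C7. In the trifluoroacetyl member, a carbonyl carbon binds it to N1, and the three fluorine atoms sit on the carbon attached to that carbonyl carbon. In the 4-fluorophenyl member, a ring carbon binds it to N1, and the fluorine atom stands at the ring position opposite that carbon.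

Right-hand side less left-hand side, taken between the separate, relaxed molecules of the two sides: that is either member's reaction energy; which member has the lower, that is the more negative, reaction energy is said only for differences above 1.0 kcal/mol; the structures of reactants and products were optimised once, in the gas phase, and both media use them; the four reaction energies are electronic energies, computed at B3LYP-D3(BJ)/def2-SVP. In the gas phase, -69.0 kcal/mol is computed as the reaction energy of the trifluoroacetyl member, -59.9 kcal/mol as that of the 4-fluorophenyl member; the two differ by 9.1 kcal/mol, with the trifluoroacetyl member the lower. The trifluoroacetyl member's reaction energy in a conductor-like polarizable continuum model of acetonitrile amounts to -60.0 kcal/mol, the 4-fluorophenyl member's to -55.8 kcal/mol; the trifluoroacetyl member's reaction energy is the lower of the two, by 4.2 kcal/mol. Run the 4-fluorophenyl member's reaction forwards and the trifluoroacetyl member's backwards, on paper: the energy of that exchange is the 4-fluorophenyl member's reaction energy less the trifluoroacetyl member's. From the gas phase to the conductor-like model of acetonitrile, +9.0 kcal/mol is the shift of the trifluoroacetyl member's reaction energy and +4.1 kcal/mol that of the 4-fluorophenyl member's; that takes the difference from +9.1 kcal/mol to +4.2 kcal/mol: a change of 4.9 kcal/mol. For 570 pairs from 377 reactions of the class, a reaction energy shifts by 6.7 kcal/mol in the median, a difference by 1.4 kcal/mol (sizes only); eight in ten differences change by 3.1 kcal/mol at most; for the 447 pairs that can be ranked in the gas phase, the ranking in the conductor-like model of acetonitrile is the same in 399, reversed in 4 and too close to call in 44; this pair is part of that count. On a further pair from this class, the difference in the gas phase serves as the estimate in the conductor-like model of acetonitrile, to within 3.1 kcal/mol eight times out of ten; the ranking is kept in 399 of 447 ranked pairs; one reaction energy alone shifts by 6.7 kcal/mol in the median, at least double the 1.4 kcal/mol of a difference; whether the continuum model is right in itself, these counts do not say. In this pair the difference changes by 4.9 kcal/mol, outside the rule's 3.1 kcal/mol; the trifluoroacetyl member stays the lower member, in the gas phase and in the conductor-like model of acetonitrile.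

How often such an estimate holds was counted on some computed cases of the class; for further cases it may hold less often.

On the same geometries the more reliable ωB97M-V/def2-TZVP gives gas-phase reaction energies of -66.3 kcal/mol for the trifluoroacetyl member and -61.4 kcal/mol for the 4-fluorophenyl member. In acetonitrile, by the same solvent shifts as above, they become -57.3 kcal/mol for the trifluoroacetyl member and -57.3 kcal/mol for the 4-fluorophenyl member, so there the two reaction energies are too close to rank.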